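The reaction `C[C:4](=[CH2:6])[N-:9][N+:1]#[C:8]C(F)(F)F>>C[C:4]1=[N:9][N:1]=[C:8](C(F)(F)F)[CH2:6]1` makes one new bond, C8-C6, which joins the two ends of an open chain, and breaks none. That chain runs from C6 through C4, N9 and N1 to C8, and the molecule as a whole carries no net charge. C6 is a methylene end with two hydrogens, doubly bonded to C4. C4 bears a methyl group, which stands one bond away from the chain. N9 carries the formal negative charge and N1 the formal positive charge, and neither nitrogen bears a group. C8 is triply bonded to N1 and bears a trifluoromethyl group, whose three fluorines sit on the carbon attached to C8. Within the chain, C4 and C8 are the only atoms with a carbon substituent. With the new bond in place, C4-C6 drops to a single bond, N9-C4 rises to a double bond and C8-N1 drops to a double bond. Both formal charges vanish in this shift of bonds. The product is a neutral five-membered ring. Its two nitrogens are adjacent, each doubly bonded to a ring carbon, and C6 is now a saturated ring member, singly bonded to both C4 and C8.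

We have computed 32 reactions of this reaction's class ourselves and counted them into a card (the numbers of one class's reactions, counted together); as drawn, each of them is a 1,5-electrocyclisation of an N-vinyl nitrile imine; all of them start from a nitrile imine with a prop-1-en-2-yl group on the end nitrogen and a carbon group on the nitrile carbon or an N-vinyl nitrile imine with a group on the nitrile carbon and none on the vinyl group. Measured from the minimum at the reactant end of the path, every barrier here is an electronic energy at ωB97M-V/def2-TZVP//B3LYP-D3(BJ)/def2-SVP in the gas phase. Half of the card's barriers lie under 13.7 kcal/mol, half over it; the middle eight tenths reach from 13.0 kcal/mol to 14.7 kcal/mol. For a member left out, the estimate by the others' median lies 0.6 kcal/mol from its calculated barrier on the mean; it comes within two kcal/mol for 97% of the members. Made without this reaction, the estimate is 13.7 kcal/mol. This reaction's calculated barrier is 14.3 kcal/mol. Held against the range that eight in ten of the card's barriers fill, this barrier lies inside it. At 0.6 kcal/mol too low, the estimate's miss is about as large as the card's mean error of 0.6 kcal/mol. At the saddle point, in eight of ten of the card's reactions C8-C6 measures between 2.40 Å and 2.42 Å; the card's estimate is 2.41 Å, the calculated length 2.42 Å.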